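`C[N:1]1[C:9](=[O:6])[C:5](=O)[C:7](Oc2ccccc2)=[C:3]1C(F)(F)F`

I start with the drawing. The ring has five atoms: N1, C9, C5, C7 and C3. N1 carries a methyl group. C3 carries the trifluoromethyl group, and C7 carries the phenoxy group. C9 and C5 are neighbouring carbonyl carbons, and O6 is bonded to C9. C7 and C3 share the ring double bond. I write the step down: `C[N:1]1[C:9](=[O:6])[C:5](=O)[C:7](Oc2ccccc2)=[C:3]1C(F)(F)F>>C/[N:1]=[C:3](\C(F)(F)F)[C:7](Oc1ccccc1)=[C:5]=O.[C-:9]#[O+:6]`. As drawn, from left to right, this step is a loss of carbon monoxide from a pyrrole-2,3-dione to an imidoylketene.

The bonds that must break are N1-C9 and C9-C5. Both tie C9 to the ring. C9 leaves with O6. N1-C3 rises to a double bond. C5-C7 rises to a double bond. C7-C3 drops to a single bond. C5 keeps its oxygen and ends as the central carbon of the ketene.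

From the structures one would expect the bond between two carbonyl carbons to be weak. The forecaster mistakenly reasoned that the phenoxy group would stabilise the ketene; such an oxygen substituent in fact tends to destabilise a ketene. Two sigma bonds would still have to stretch in one transition state. The ring should also have to distort before the new pi bonds formed. The forecaster guessed a figure for the barrier from these points. The forecaster reasoned that two lost sigma bonds would stand against a gained triple bond and a conjugated chain. It expected the electronic balance to come out uphill.

Now I want an energy. Barriers are counted from the reactant at its lowest located minimum; unless something else is named they are given in electronic energy, in the gas phase, at ωB97M-V/def2-TZVP//B3LYP-D3(BJ)/def2-SVP. For this saddle point the calculation gives a barrier in electronic energy above the reactant at its lowest located minimum at ωB97M-V/def2-TZVP//B3LYP-D3(BJ)/def2-SVP in the gas phase that comes to 47.4 kcal/mol. The blind forecast of 34.0 kcal/mol for the barrier in electronic energy above the reactant at its lowest located minimum at ωB97M-V/def2-TZVP//B3LYP-D3(BJ)/def2-SVP in the gas phase came out 13.4 kcal/mol too low.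

I go through the kinds of energy one at a time. With zero-point energy included, I write down a barrier in electronic energy with zero-point energy above the reactant at its lowest located minimum at ωB97M-V/def2-TZVP//B3LYP-D3(BJ)/def2-SVP in the gas phase that comes to 43.9 kcal/mol. Enthalpy comes next, with a barrier in enthalpy above the reactant at its lowest located minimum at ωB97M-V/def2-TZVP//B3LYP-D3(BJ)/def2-SVP in the gas phase that comes to 44.7 kcal/mol. For free energy I take a barrier in free energy (harmonic, 1 atm) above the reactant at its lowest located minimum at ωB97M-V/def2-TZVP//B3LYP-D3(BJ)/def2-SVP in the gas phase that comes to 42.8 kcal/mol. With low modes after Grimme I get a barrier in free energy (low modes after Grimme, 1 atm) above the reactant at its lowest located minimum at ωB97M-V/def2-TZVP//B3LYP-D3(BJ)/def2-SVP in the gas phase that comes to 43.2 kcal/mol. The standard state of a free energy for dissolved species fixes the concentration to which every species is referred. The harmonic treatment then offers a barrier in free energy (harmonic, 1 M) above the reactant at its lowest located minimum at ωB97M-V/def2-TZVP//B3LYP-D3(BJ)/def2-SVP in the gas phase that comes to 42.8 kcal/mol. The treatment after Grimme gives a barrier in free energy (low modes after Grimme, 1 M) above the reactant at its lowest located minimum at ωB97M-V/def2-TZVP//B3LYP-D3(BJ)/def2-SVP in the gas phase that comes to 43.2 kcal/mol.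

I keep the geometries and change only the level. On the geometries optimised at B3LYP-D3(BJ)/def2-SVP, the saddle point's and those of the minima on both sides, the barrier in electronic energy above the reactant at its lowest located minimum in the gas phase comes to 50.0 kcal/mol at B3LYP-D3(BJ)/def2-SVP, 47.9 kcal/mol at B3LYP/6-31G(d), 46.6 kcal/mol at M06-2X/6-311+G(d,p) and 47.4 kcal/mol at ωB97M-V/def2-TZVP. I note two shifts against the level of the geometries. Going from B3LYP-D3(BJ)/def2-SVP to B3LYP/6-31G(d)//B3LYP-D3(BJ)/def2-SVP, in electronic energy in the gas phase, lowers the barrier, counted from the reactant at its lowest located minimum, by 2.1 kcal/mol. Going from B3LYP-D3(BJ)/def2-SVP to M06-2X/6-311+G(d,p)//B3LYP-D3(BJ)/def2-SVP, in electronic energy in the gas phase, lowers the barrier, counted from the reactant at its lowest located minimum, by 3.4 kcal/mol.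

I turn to where the step leads. The path ends with a 42.9 kcal/mol reaction energy in electronic energy between the minima at the two ends of the path at B3LYP-D3(BJ)/def2-SVP in the gas phase. The same minima show a 34.2 kcal/mol reaction energy in electronic energy between the minima at the two ends of the path at ωB97M-V/def2-TZVP//B3LYP-D3(BJ)/def2-SVP in the gas phase. The separate molecules show a 34.3 kcal/mol reaction energy in electronic energy between the separate, relaxed molecules of the two sides at ωB97M-V/def2-TZVP//B3LYP-D3(BJ)/def2-SVP in the gas phase. On the balance of the whole step, the blind forecast of 6.0 kcal/mol for the reaction energy in electronic energy between the separate, relaxed molecules of the two sides at ωB97M-V/def2-TZVP//B3LYP-D3(BJ)/def2-SVP in the gas phase came out 28.3 kcal/mol too low.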